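`COC[N:8]=[N+:7]=[N-:1].Brc1ccc([C:2]#[CH:9])cc1`

What does swapping the group on N8 from methoxymethyl to methylsulfonyl do to this ring closure? Start from the methoxymethyl member as drawn: `COC[N:8]=[N+:7]=[N-:1].Brc1ccc([C:2]#[CH:9])cc1>>COC[n:8]1[n:7][n:1][c:2](-c2ccc(Br)cc2)[cH:9]1`. The azide `COC[N:8]=[N+:7]=[N-:1]` carries the methoxymethyl group on N8, then comes N7 in the middle, and N1 is the far end. The alkyne `Brc1ccc([C:2]#[CH:9])cc1` offers C9, which carries the hydrogen, and C2, which carries the bromophenyl ring. Two bonds form, N8-C9 and N1-C2, and the atoms N8, N7, N1, C2 and C9 end up in one ring of five atoms. The methylsulfonyl member uses the same alkyne, and its azide is `CS(=O)(=O)[N:8]=[N+:7]=[N-:1]`, with the sulfur attached directly to N8. So the change sits right on an atom that gains a bond, while N1, the atom at the other end of the azide, is two bonds away from N8.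

That leaves three things open. How high is each barrier? How far has each new bond come at each transition state? Where does each member end up?

Unless something else is named, an energy here is an electronic energy at ωB97M-V/def2-TZVP on geometries from B3LYP-D3(BJ)/def2-SVP in the gas phase and a barrier is counted from the separated molecules. For the methoxymethyl azide the calculation gives a barrier for the methoxymethyl member of 19.9 kcal/mol in electronic energy above the separated molecules at ωB97M-V/def2-TZVP//B3LYP-D3(BJ)/def2-SVP in the gas phase. The methylsulfonyl azide comes to a barrier for the methylsulfonyl member of 20.9 kcal/mol in electronic energy above the separated molecules at ωB97M-V/def2-TZVP//B3LYP-D3(BJ)/def2-SVP in the gas phase. Side by side, the barrier in electronic energy above the separated molecules at ωB97M-V/def2-TZVP//B3LYP-D3(BJ)/def2-SVP in the gas phase of the methoxymethyl member lies 1.1 kcal/mol below that of the methylsulfonyl member.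

Now the transition states, and a note on terms: by bond order is meant the Wiberg bond order in the IAO basis, at B3LYP-D3(BJ)/def2-SVP. The bond to ask about is N8-C9, the one on the atom carrying the changed group, and then N1-C2 at the far end. How do these two compare within each member? N8-C9 and N1-C2 are about equally far along at the transition state of the methoxymethyl member. Turning to the sulfur group, at the transition state of the methylsulfonyl member, N8-C9 and N1-C2 are about equally far along. Across the pair, the two members are about the same in the mean share of their change in bond order that the two forming bonds have made, the share of its change in bond order that N8-C9 has made, the share of its change in bond order that N1-C2 has made and the synchronicity, all at the transition state. As for the place on the path, the transition state is early in both members.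

Where does the step end, once the ring is closed? Here the reaction energy in electronic energy between the separate, relaxed molecules of the two sides at ωB97M-V/def2-TZVP//B3LYP-D3(BJ)/def2-SVP in the gas phase for the methoxymethyl member, -75.3 kcal/mol, is lower than that for the methylsulfonyl member, -66.7 kcal/mol.

One last look at the barriers, this time from the method that built the geometries: the barrier in electronic energy above the separated molecules at B3LYP-D3(BJ)/def2-SVP in the gas phase for the methylsulfonyl member, 14.9 kcal/mol, and that for the methoxymethyl member, 14.3 kcal/mol, are about the same.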